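`[CH:2]#[N+:1][NH-:9].CC[C:8](C)=[CH2:6]>>CC[C@:8]1(C)[CH:2]=[N:1][NH:9][CH2:6]1`

`[CH:2]#[N+:1][NH-:9].CS(=O)(=O)[C:8](C)=[CH2:6]>>CS(=O)(=O)[C@@:8]1(C)[CH:2]=[N:1][NH:9][CH2:6]1`

The pair shown is made of two reactions of a single class: each time, from left to right as drawn, a 1,3-dipolar cycloaddition of a nitrile imine to an alkene.

The single change between the two structures: where the ethyl member has an ethyl group, the methylsulfonyl member has a methylsulfonyl group. Left-hand side of each: two separate molecules. One is the nitrile imine, a chain C2-N1-N9 with a triple bond between C2 and N1, a positive formal charge on N1 and a negative one on N9. The other is the alkene, with its double bond between C6, a terminal methylene carbon, and C8. Right-hand side of each: one molecule, a ring of five atoms, running C8, C2, N1, N9, C6. For both members, two bonds form: C2-C8 and N9-C6. C8-C6 drops to a single bond. C2-N1, triple on the left-hand side, is a double bond on the right-hand side, and the formal charges on N1 and N9 are gone. The changed group stands directly on C8, an atom whose bonds change, on both sides: bonded through a carbon in the ethyl member and through sulfur in the methylsulfonyl member, on an alkene carbon at the left and on a ring carbon at the right.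

Reaction energies are ranked with their signs, the more negative being the lower, and not ranked at 1.0 kcal/mol or less apart; either member's reaction energy is a difference between the separate, relaxed molecules of the two sides: right-hand side less left-hand side; the reaction energies compared are electronic ones, for the gas phase; reactants and products keep the structures optimised at B3LYP-D3(BJ)/def2-SVP, at whichever level their energy is computed. For the reaction energy at B3LYP-D3(BJ)/def2-SVP the calculation returns -60.4 kcal/mol for the ethyl member and -67.1 kcal/mol for the methylsulfonyl member; the difference comes to 6.7 kcal/mol, and the lower value belongs to the methylsulfonyl member. Taken at B3LYP-D3(BJ)/def2-TZVP, the reaction energy is -54.2 kcal/mol in the ethyl member's case and -58.6 kcal/mol in the methylsulfonyl member's; the difference comes to 4.4 kcal/mol, and the lower value belongs to the methylsulfonyl member. The methylsulfonyl member's reaction energy less the ethyl member's equals the energy of an exchange on paper, in which the methylsulfonyl member's reaction runs forwards and the ethyl member's backwards. As the level changes, the ethyl member's reaction energy shifts by +6.2 kcal/mol, the methylsulfonyl member's by +8.5 kcal/mol; with its sign, the difference is -6.7 kcal/mol before and -4.4 kcal/mol after the change, 2.3 kcal/mol apart. Within the class (178 counted pairs from 213 reactions), this change of level shifts a reaction energy by 7.2 kcal/mol and the difference within a pair by 0.4 kcal/mol, median sizes; in eight pairs out of ten the difference changes by at most 0.9 kcal/mol; 123 pairs can be ranked at B3LYP-D3(BJ)/def2-SVP, and at B3LYP-D3(BJ)/def2-TZVP the ranking is unchanged in 111, reversed in 1 and lost, as too close, in 11; the pairs counted for the class include this pair. If a pair is a new one of this class, the difference at B3LYP-D3(BJ)/def2-TZVP can be put equal to the one at B3LYP-D3(BJ)/def2-SVP, a rule that is off by 0.9 kcal/mol or less eight times out of ten; of the 123 ranked pairs the ranking survives in 111; one reaction energy alone shifts by 7.2 kcal/mol in the median, at least double the 0.4 kcal/mol of a difference; the 0.9 kcal/mol reflects how the differences scatter, not how accurate either level is. Held against that rule, this pair's difference changes by 2.3 kcal/mol, outside the rule's 0.9 kcal/mol; the ranking is the same both times: the methylsulfonyl member lies lower at B3LYP-D3(BJ)/def2-SVP and at B3LYP-D3(BJ)/def2-TZVP.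

How often such an estimate holds was counted on some computed cases of the class; for further cases it may hold less often.

B3LYP-D3(BJ)/def2-TZVP puts the reaction energies too high: on the same geometries ωB97M-V/def2-TZVP gives -65.6 kcal/mol for the ethyl member and -69.2 kcal/mol for the methylsulfonyl member.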